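Exam question: trace the step `N#CC[CH2:7][C:5](=[O:8])[N-:4][Cl:6]>>N#CC[CH2:7][N:4]=[C:5]=[O:8].[Cl-:6]` from the drawn structures to its barrier and its end point.

Of the bonds that must change, which one moves first?

The step drawn here, read from left to right, is a Hofmann rearrangement of an N-haloamide anion to an isocyanate and a halide ion.

The structures set the task. N4 bears the formal negative charge and is bonded to Cl6 and to the carbonyl carbon C5. C5 also holds O8 and the methylene carbon C7, and one further methylene links C7 to the cyano group. In the product, C7 sits on N4, and C5 stands between N4 and O8 with a double bond to each. So C7-N4 forms, C7-C5 breaks and N4-Cl6 breaks, with Cl6 leaving as the chloride ion, and C5-N4 rises to a double bond.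

Three questions are open. Does Cl6 leave in a stage of its own, or do all three bonds change on one passage? How far has each bond come at the transition state? Which atom takes up the electrons of the breaking N4-Cl6 bond?

On the first of these, the path runs in one stage. Bond orders are Wiberg bond orders in the IAO basis and charges are IAO charges, at B3LYP-D3(BJ)/ma-def2-SVP (with p functions on hydrogen). The path starts with a C7-C5 distance of 1.54 Å at the reactant end of the path and an N4-Cl6 distance of 1.81 Å. The optimised transition state has C7-N4 at 2.04 Å and C7-C5 at 1.73 Å and N4-Cl6 at 2.48 Å at the transition state.

In terms of progress, N4-Cl6 has covered 70% of the way to its product bond order, while C7-C5 has covered 41% of the way to its product bond order and C7-N4 has covered 30% of the way to its product bond order. That settles the opening question: along the path C7-N4 lags behind N4-Cl6, and along the path N4-Cl6 changes before C7-C5. For the position of the saddle point, the transition state is central, and on average the three forming and breaking bonds stand at 47% of their change in bond order at the transition state.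

Now the electrons. The path starts with Cl6 with a charge of -0.14 e at the reactant end of the path and N4 with a charge of -0.54 e. The transition state has Cl6 with a charge of -0.75 e at the transition state and N4 with a charge of -0.32 e.

How high is the passage, and where does it end? Energies are given in free energy (low modes after Grimme, 1 M) at ωB97M-V/def2-TZVP//B3LYP-D3(BJ)/ma-def2-SVP (with p functions on hydrogen) in a conductor-like polarizable continuum model of water and a barrier is counted from the minimum at the reactant end of the path, unless something else is named; the geometries were optimised in that medium too. The calculation gives a 22.0 kcal/mol barrier in free energy (low modes after Grimme, 1 M) above the minimum at the reactant end of the path at ωB97M-V/def2-TZVP//B3LYP-D3(BJ)/ma-def2-SVP (with p functions on hydrogen) in a conductor-like polarizable continuum model of water. The step closes with a -38.1 kcal/mol reaction energy in free energy (low modes after Grimme, 1 M) between the minima at the two ends of the path at ωB97M-V/def2-TZVP//B3LYP-D3(BJ)/ma-def2-SVP (with p functions on hydrogen) in a conductor-like polarizable continuum model of water.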